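Which bonds have to break, and which change, in this step: `O=[C:9]1[C@@H:3]2[CH:7]=[CH:1][C@H:8]([O:11]1)[CH:4]=[C:5]2c1ccco1>>O=[C:9]=[O:11].c1coc(-[c:5]2[cH:3][cH:7][cH:1][cH:8][cH:4]2)c1`?

As drawn, from left to right, this step is a retro-Diels-Alder loss of carbon dioxide from the bicyclic adduct of a 2-pyrone and an alkyne.

C3-C9 and C8-O11 are the two bonds that break, and no bond forms between atoms that were apart. The reactant `O=[C:9]1[O:11][C@H:8]2[CH:1]=[CH:7][C@@H:3]1[C:5](c1ccco1)=[CH:4]2` is a bicycle with two bridgehead carbons, C3 and C8, each carrying one hydrogen. Three two-atom bridges join them: C7 and C1, drawn with a double bond; C5 and C4, also drawn with a double bond; and the lactone link, C9 and O11. C9 is the carbonyl carbon of that link, bonded to C3, and O11 is the ring oxygen, bonded to C8. C5 is bonded to C3 and bears a furyl group through the furan carbon next to the furan oxygen. O11-C9 rises to a double bond, and C9 and O11 leave with the carbonyl oxygen as carbon dioxide, `O=C=O`. The six carbons C3, C7, C1, C8, C4 and C5 form the benzene ring of `[cH:1]1[cH:7][cH:3][c:5](-c2ccco2)[cH:4][cH:8]1`, with the furan ring on C5. C3-C7, C3-C5, C1-C8 and C8-C4 gain double-bond character, while C7-C1 and C5-C4, drawn double in the reactant, become bonds of that benzene ring.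

The zero of every barrier is the reactant at its lowest located minimum; no structure was relaxed in a solvent model: each such model acts on the gas-phase geometries as they are; the barriers told here are electronic energies, all at B3LYP-D3(BJ)/def2-SVP. This step has a barrier of 14.2 kcal/mol in the gas phase and one of 12.5 kcal/mol in a conductor-like polarizable continuum model of acetonitrile; the shift with the change of medium is -1.7 kcal/mol. Among the steps counted for the class, 367 in all, eight of ten shifts lie from -1.8 kcal/mol to -0.2 kcal/mol, around a median of -1.0 kcal/mol; this step, itself counted, lies within that span. Where a further step of this class comes in, the class's rule gives that step's barrier in the conductor-like model of acetonitrile as the one in the gas phase less 1.0 kcal/mol, plus or minus 0.8 kcal/mol (so far does the span reach from its median); the margin is as wide as the shift scatters in the class and says nothing of a model's accuracy; more than half of the median shift is margin here (0.8 kcal/mol of 1.0 kcal/mol): the direction carries to a further step, the size much less so. For the step at hand, 14.2 kcal/mol less 1.0 kcal/mol gives 13.2 kcal/mol, while the conductor-like model of acetonitrile gives 12.5 kcal/mol, so that 0.7 kcal/mol lies between the two, inside the margin; had nothing been taken off, 1.7 kcal/mol would lie between the two.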